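For the step `O=[C:9]1[CH2:4][CH2:8][CH2:7]1>>[CH2:7]=[CH2:8].O=[C:9]=[CH2:4]`, what has to happen at the bonds C9-C7, C4-C8, C9-C4 and C8-C7, and what barrier does the step have? In this step, as in every member of its class, two carbon-carbon bonds break and two carbon-carbon single bonds become double bonds; the members are steps that start from one molecule, all from two public data sets and recomputed here. In the steps of one class the same bonds change and the same ones share an atom; the members have at most 10 non-hydrogen atoms.

C9-C7 and C4-C8 break; C9-C4 rises to a double bond and C8-C7 rises to a double bond. The reactant is cyclobutanone, a four-membered ring of carbon atoms that carries one ketone group. C9 is the carbonyl carbon: it bears the oxygen by a double bond and is joined in the ring to C4 and to C7. C4, C8 and C7 are methylene groups, each with two hydrogens, and the ring runs from C9 through C4, C8 and C7 back to C9. The two bonds that break lie on opposite sides of this ring: C9-C7 joins the carbonyl carbon to a methylene group, and C4-C8 joins two methylene groups. At the saddle point the reacting atoms form a ring of four atoms. One molecule gives two: ethene, whose new double bond joins the methylene carbons C7 and C8, and ketene, in which C9 now bears double bonds to both the oxygen and C4, a methylene end.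

Geometries from B3LYP-D3(BJ)/def2-SVP; on them electronic energies in the gas phase, barriers from the minimum at the reactant end of the path. Between B3LYP-D3(BJ)/def2-SVP and ωB97M-V/def2-TZVP this step's barrier moves by +3.8 kcal/mol: from 53.2 kcal/mol to 57.0 kcal/mol. Among the 67 steps of its class computed alike the median move is +4.6 kcal/mol; between +2.3 kcal/mol and +6.7 kcal/mol lie eight of ten: this step lies inside that span. For a next step of this class computed alike: add the class's median to the barrier at B3LYP-D3(BJ)/def2-SVP and allow for 2.3 kcal/mol: in eight of ten or more of these steps the sum lay that near the barrier at ωB97M-V/def2-TZVP. Left as it stands, this step's 53.2 kcal/mol at B3LYP-D3(BJ)/def2-SVP lies 3.8 kcal/mol from its barrier at ωB97M-V/def2-TZVP; adding the median gives 57.8 kcal/mol and leaves 0.8 kcal/mol: within the allowance. The 67 steps counted include this step.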